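A: The forecaster thought of a cheletropic extrusion in which the ring would lose sulfur dioxide.

B: Which ring are we looking at?

A: The five-membered ring of `N#Cc1cccc([C@@H:4]2[CH:8]=[CH:1][CH2:6][S:2]2(=O)=O)c1`, with sulfur as its one heteroatom. S2 holds two oxygens and joins C4 to C6. C8 and C1 share the ring double bond. C4 carries the aryl ring with its cyano group, and C6 is a methylene.

B: What has to change on the way to the diene `C=C/C=C/c1cccc(C#N)c1` and `O=S=O`?

A: C4-S2 and C6-S2 break. C4-C8 rises to a double bond, C1-C6 rises to a double bond, and C8-C1 drops to a single bond.

B: What did the forecaster make of the two bonds to sulfur?

A: It reasoned that both would break in a single transition state. The forecaster argued that the two bonds would differ. It expected radical or cationic character at C4 to draw stabilisation from conjugation with the aryl ring. It thought the meta cyano group would neither help nor hurt much. The forecaster concluded that C4-S2 would stretch considerably further than C6-S2.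

B: And the height of the climb?

A: The forecaster reasoned that two strong carbon-sulfur bonds would have to break before the diene conjugation and free sulfur dioxide could pay for them. It expected the aryl group to ease the barrier by stabilising the transition state and by adding conjugation to the product.

B: Where along the coordinate should the saddle point sit?

A: The forecaster judged the reaction to be somewhat endothermic in electronic energy. It reasoned that the aryl conjugation would offset part of that. It concluded that the transition state should sit roughly midway.

B: Now the calculation. Which conventions apply to its numbers?

A: Unless something else is named, an energy here is an electronic energy with zero-point energy at ωB97X-D/def2-SVP on geometries from B3LYP-D3(BJ)/def2-SVP in the gas phase, and a barrier is counted from the reactant at its lowest located minimum. By bond order is meant the Wiberg bond order in the IAO basis, by charge the IAO charge, at B3LYP-D3(BJ)/def2-SVP.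

B: What kind of saddle point comes out?

A: The optimised structure has a single imaginary frequency of 303i cm-1, and the path runs in one stage.

B: Take C4-S2.

A: The calculation has C4-S2 at 1.89 Å at the reactant end of the path, then C4-S2 at 2.40 Å at the transition state. The forecast of 2.55 Å for C4-S2 came out 0.15 Å too long, which counts as a hit.

B: And C6-S2?

A: Here the computed geometries give C6-S2 at 1.84 Å at the reactant end of the path, then C6-S2 at 2.24 Å at the transition state. The forecast of 2.25 Å for C6-S2 came out 0.01 Å too long, which counts as a hit.

B: Side by side at the saddle point?

A: C6-S2 at the transition state, 2.24 Å, is shorter than C4-S2, 2.40 Å.

B: What separates the two ends of the reaction?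

A: The computed step has a reaction energy of 4.5 kcal/mol in electronic energy with zero-point energy between the separate, relaxed molecules of the two sides at ωB97X-D/def2-SVP//B3LYP-D3(BJ)/def2-SVP in the gas phase.

B: How high is the climb between them?

A: In the calculation the climb is a barrier in electronic energy with zero-point energy above the reactant at its lowest located minimum at ωB97X-D/def2-SVP//B3LYP-D3(BJ)/def2-SVP in the gas phase that comes to 22.9 kcal/mol. The blind forecast of 31.0 kcal/mol for the barrier in electronic energy with zero-point energy above the reactant at its lowest located minimum at ωB97X-D/def2-SVP//B3LYP-D3(BJ)/def2-SVP in the gas phase came out 8.1 kcal/mol too high.

B: What do the charges on the atoms of the two bonds do?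

A: The computed charges begin with a charge of 1.89 e on S2 at the reactant end of the path and a charge of 1.52 e on S2 at the transition state. Then come a charge of -0.29 e on C4 at the reactant end of the path and a charge of -0.16 e on C4 at the transition state. Alongside stand a charge of -0.44 e on C6 at the reactant end of the path and a charge of -0.34 e on C6 at the transition state.

B: How far have the bonds come at the saddle point?

A: The two bonds to sulfur stand as C4-S2 with a bond order of 0.29 and C6-S2 with a bond order of 0.38. Within the carbon chain the calculation has C4-C8 with a bond order of 1.34, C1-C6 with a bond order of 1.35 and C8-C1 with a bond order of 1.52.

B: And as progress along each bond?

A: C4-S2 has made 60% of its change in bond order, and C6-S2 has made 49% of its change in bond order. The two breaking bonds have made 55% of their change in bond order on average.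

B: What does the imaginary mode do with them?

A: C4-S2 makes up 33% of the stretching of the two breaking bonds in the imaginary mode, and C6-S2 makes up 67% of the stretching of the two breaking bonds in the imaginary mode.

B: So where does that leave the position of the saddle point?

A: The blind forecast that the transition state would be central holds: the saddle point is central.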